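A: How high is the barrier for this turn?

B: Start with the drawing. `c1c[c:9]([c:4](-[c:1]2[n:8](-[c:3]3ccc(OC)c[cH:2]3)c3c(=O)n(c(=O)n(c3[n:10]2)C)C)[cH:6]n1)[NH:7]S(=O)(C)=O`

A: The moving part is C1-C4, which joins the pyridine ring to the ring of the fused xanthine system that holds N8 and N10.

B: The motion is a rotation about the bond that joins two aromatic rings, through the plane.

A: What flanks that bond?

B: Next to the axis, N10 is bare, N8 bears an aryl ring, C6 bears a hydrogen and C9 bears a nitrogen substituent.

A: Who supplied the numbers?

B: A neural network potential named OrbMol v2 provided both energies and geometries.

A: Tell me the forecast first, made from the drawing alone.

B: The forecaster began at N10, a bare ring nitrogen with a lone pair, and saw that H7 on the sulfonamide nitrogen at C9 could reach it and close a hydrogen-bonded ring. That contact was judged strongly attractive in the gas phase and best when the rings were not far from flat. On the other edge, the methoxyphenyl ring on N8 was pictured standing roughly upright against the fused system, and a flat form would push H6 against C3 and the C2 edge. The forecaster called this a moderate clash, as H6 would meet mainly the face of that ring and not an ortho hydrogen head-on. A twisted start therefore seemed likely, with the hydrogen bond kept, H6 eased away and an offset contact gained between the pyridine and the anisyl ring. Passing through the plane would compress H6 and lose some stacking, but it would keep the hydrogen bond and gain conjugation across C1-C4, so the barrier was expected to be small.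

A: What did the calculation find?

B: Counting starts at the first minimum, in gas-phase electronic energy, unless noted. The path crosses a saddle point 2.3 kcal/mol above the start in electronic energy. The barrier comes from a single initial conformer. Vibrational terms give 2.8 kcal/mol as the free energy of activation at 298 K (low modes treated after Grimme). The guess for the barrier in electronic energy, 3.0 kcal/mol, came out 0.7 kcal/mol too high.

A: And the two ends?

B: End minus start comes to 0.6 kcal/mol in electronic energy, and the two count as level. The free energy of the step at 298 K comes to 0.3 kcal/mol.

A: What stands behind those energies?

B: The potential imitates ωB97M-V in def2-TZVPD.

A: How does the geometry run?

B: The twist about C1-C4 is about 35° in the first minimum, 1° at the transition state and about 35° in the second minimum. The forecast of 35° for the twist at the start met the computed value. At the transition state N8 faces C6 and N10 faces C9. On the edge where N8 faces C6, the closest contact at the transition state is C3···H6 at 2.28 Å. On the edge where N10 faces C9, the closest contact at the saddle point is N10···H7 at 1.77 Å. C3-N8 turns as well on the way.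

A: How far does the result reach?

B: Only this passage was computed, not the one that brings N8 past C9.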